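`c1(cc(c[n:1]c1)C#Cc1cc(F)cc(C)c1)OC[C@@H]1CCN1.c1c(ccc(c1)[CH2:6][Br:9])F`

Bonds to track: N1-C6 and C6-Br9, in `c1(cc(c[n:1]c1)C#Cc1cc(F)cc(C)c1)OC[C@@H]1CCN1.c1c(ccc(c1)[CH2:6][Br:9])F>>c1c(c[n+:1]([CH2:6]c2ccc(cc2)F)cc1OC[C@H]1NCC1)C#Cc1cc(cc(F)c1)C.[Br-:9]`. N1-C6 forms and C6-Br9 breaks, in the same step. The step is an SN2 attack on an alkyl halide by a pyridine-type ring nitrogen. On the left stand two neutral molecules; on the right N1 carries a formal plus charge and the bromine stands alone as bromide. The substrate holds a second nitrogen, in the four-membered ring, and the drawn bond goes to N1 in the six-membered ring.

How high is the barrier of this step? Which kind of energy does a given number belong to, and where does its count begin? One saddle point can carry several numbers, and I want them kept apart for later.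

One line before any energy: gas-phase electronic energy is meant, measured from the separate molecules, save where noted. The neural network potential OrbMol v2 provided both geometries and energies. Here this step has a 24.6 kcal/mol barrier above the separate molecules, in electronic energy. The barrier rests on one initial conformer.

Now the kind of energy. The recipe for the next number: each vibration counts as something between an oscillator and a free rotor, the softer the vibration the closer to the rotor. On the scale of free energy (298 K, 1 atm, low modes treated after Grimme), the barrier counted from the separate molecules is 14.6 kcal/mol higher than in electronic energy. The step then stands at a 39.2 kcal/mol barrier above the separate molecules, in free energy.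

Now the zero. Two partners offer two of them: the molecules apart, or the pair they form in contact. Counting from the complex of the two partners instead of the separate molecules adds 9.8 kcal/mol to the electronic barrier. For my notes, the step has a 34.4 kcal/mol barrier above the complex of the two partners, in electronic energy. Beside it goes a 34.7 kcal/mol barrier above the two partners' complex, in free energy. The potential aims to copy ωB97M-V in def2-TZVPD.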